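The groups at the reacting atoms can be read directly from the structures in `[CH2:7]=[N+:5]=[N-:3].C[C:1](CO)=[CH2:9]>>C[C@:1]1(CO)[N:3]=[N:5][CH2:7][CH2:9]1`. The step drawn here, read from left to right, is a 1,3-dipolar cycloaddition of a diazo compound to an alkene.

One molecule is diazomethane, `[CH2:7]=[N+:5]=[N-:3]`, a chain of three heavy atoms. The carbon C7 carries two hydrogens and is doubly bonded to N5, which is drawn with a positive formal charge. N5 is doubly bonded in turn to the end atom N3, which is drawn with a negative formal charge and bears no substituent. The other molecule, `C[C:1](CO)=[CH2:9]`, is a primary alcohol with a carbon-carbon double bond between C1 and C9. C9 is a bare methylene end with two hydrogens. C1 carries a methyl group and a hydroxymethyl group and has no hydrogen of its own, and the two alkene carbons are therefore unequal as drawn. The hydroxyl oxygen stands one carbon away from C1 and takes no part in the bonds that change.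

Two bonds form, and each joins an end of the three-atom chain to an alkene carbon. C7-C9 forms between the two methylene carbons. N3-C1 forms between the end nitrogen and the substituted alkene carbon. C7-N5 drops to a single bond, and C9-C1 drops to a single bond. At the saddle point the reacting atoms C1, C9, C7, N5 and N3 form a ring of five atoms.

The product, `C[C@@:1]1(CO)[CH2:9][CH2:7][N:5]=[N:3]1`, has a new five-membered ring closed by the two new bonds, with N3 and N5 joined by a double bond and both formal charges gone. C1 now bears N3, C9, the methyl group and the hydroxymethyl group, and it is drawn with a defined configuration.

Counted from the separated molecules; in this class two molecules meet at the saddle point; all at B3LYP-D3(BJ)/def2-SVP, geometries and harmonic frequencies too, as ideal gases at 298.15 K and 1 atm each. The Gibbs free energy of activation is the electronic barrier plus the changes in zero-point energy and thermal enthalpy, plus the entropy term, which is minus the temperature times the change in entropy. A correction of +13.2 kcal/mol leads from 13.0 kcal/mol in electronic energy to 26.2 kcal/mol in free energy. Two molecules become one unit at the saddle point, so free motion turns into vibration: the entropy term alone comes to +12.2 kcal/mol. In the 641 reactions counted for this class the median correction is +14.4 kcal/mol, four in five from +13.4 kcal/mol to +15.5 kcal/mol; here it lies under that range. For a further reaction of the class: its electronic barrier plus 14.4 kcal/mol, margin 1.1 kcal/mol: enough in at least four of five counted reactions. Here: 27.4 kcal/mol by the sum, 26.2 kcal/mol by the calculation: 1.2 kcal/mol apart, outside the margin.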